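In `CC(C)(c1ccc(F)cc1)[C:5]#[CH:1].C[S:4][OH:6]>>CC(C)(c1ccc(F)cc1)[C:5](=[CH2:1])[S@@:4](C)=[O:6]`, the bonds to be made are C1-H6 and C5-S4, and the bond to be broken is O6-H6. As drawn, from left to right, this step is a syn addition of a sulfenic acid to an alkyne over five centres, giving the vinyl sulfoxide. The alkyne `[CH:1]#[C:5]C(C)(C)c1ccc(F)cc1` is a terminal alkyne: C1 is its end carbon and bears a single hydrogen, and C5 is its internal carbon, which carries a para-fluorocumyl group. That group is tertiary at the carbon attached to C5, and this carbon has no hydrogen of its own. The sulfenic acid `C[S:4][OH:6]` is methanesulfenic acid, with a methyl group on S4 and with H6, the hydrogen of the acid, on O6. The product `[CH2:1]=[C:5]([S@@:4](C)=[O:6])C(C)(C)c1ccc(F)cc1` is one molecule, a vinyl sulfoxide, and it holds every atom of the two reactants. The new C1-H6 bond stands at the end carbon, which is a methylene end in the product. The new C5-S4 bond stands at the internal carbon, next to the tertiary carbon of the para-fluorocumyl group. The C1-C5 triple bond of the alkyne is a double bond in the product. The sulfur-oxygen bond, drawn single in the acid, is drawn double in the sulfoxide, with no formal charge on either atom. In the product S4 is a stereocentre, drawn with one defined configuration. The five centres of the class are C1, C5, S4, O6 and H6. A single level serves throughout, B3LYP-D3(BJ)/def2-SVP in the gas phase, for geometries and harmonic frequencies too; for both reaction energies the reactant side's energy is taken off the product side's: a difference between the separate, relaxed molecules of the two sides; throughout this class two molecules become one; 298.15 K, every species an ideal gas at 1 atm. The electronic reaction energy of this step, -27.1 kcal/mol, becomes -10.5 kcal/mol in free energy: the correction amounts to +16.6 kcal/mol. +14.4 kcal/mol is the entropy term by itself: two freely moving molecules have become one, which trades translation and rotation for vibration; the remaining +2.2 kcal/mol of the correction comes from zero-point energy and thermal enthalpy. Over 22,021 computed steps of every class in which two molecules become one (up to 28 non-hydrogen atoms), around a median of +18.1 kcal/mol, four in five of the corrections lie from +16.1 kcal/mol to +19.7 kcal/mol; without a class to go by, the estimate is the electronic reaction energy plus 18.1 kcal/mol, give or take 2.0 kcal/mol. That count is mostly of cycloadditions, though, and a whole class of any kind can lie outside its margin, often at about 15 kcal/mol. Set apart as this class, 289 counted steps show a median correction of +15.2 kcal/mol, with +14.0 kcal/mol to +16.5 kcal/mol for four in five; this step's own correction lies over that range. The class's rule gives a further step's reaction energy in free energy as its electronic reaction energy plus 15.2 kcal/mol, give or take 1.3 kcal/mol, that range's farthest reach from its median; the two margins come from how far the corrections scatter; the error of the level itself is in neither. This step by the coarser rule: -9.0 kcal/mol, against -10.5 kcal/mol from the calculation, a gap of 1.5 kcal/mol, inside that rule's margin of 2.0 kcal/mol. By the class's rule the estimate is -27.1 kcal/mol plus 15.2 kcal/mol, or -11.9 kcal/mol: a gap of 1.4 kcal/mol to the computed -10.5 kcal/mol, outside that rule's margin of 1.3 kcal/mol; on this step the class's rule is the closer of the two.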